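The forecaster thought first of the two partners on the left of the drawing. The step is drawn as `CN(S(=O)(=O)c1ccc(-c2cnc(C3CC3)o2)cc1)[c:8]1ccc(Cl)[cH:4][cH:3]1.[CH3:5]>>CN(S(=O)(=O)c1ccc(-c2cnc(C3CC3)o2)cc1)[C:8]1C=CC(Cl)=[CH:4][C@H:3]1[CH3:5]`. What happens here is an addition of a small carbon radical to a carbon of a six-membered aromatic ring. In the substrate the ring bears a chlorine and, on C8, a sulfonamide nitrogen. One new bond is drawn, C3-C5.

What should become of the ring? The forecaster pictured a cyclohexadienyl radical with C3 turned from planar toward tetrahedral. It reasoned that the unpaired electron would spread over C4, C8 and the ring carbon para to C3.

What should the substituents do? The forecaster argued that the nitrogen on C8 would sit directly on a spin-bearing position. It expected the lone pair of that nitrogen to offer some stabilisation despite the pull of the sulfonyl group. The chlorine was thought to lie on a carbon with little spin and to act through a mild inductive effect. The forecaster judged that these effects would lower the electronic barrier only slightly. It expected the sulfonamide group beside C3 to add a small penalty.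

How high should the free energy barrier be? The forecaster thought the methyl radical fairly reactive and nearly neutral in polarity. It expected an early transition state. It argued that two species becoming one would pay a large entropy cost in free energy. Zero-point changes should add a little more. The forecaster concluded that these terms would stack on top of the electronic barrier.

How long should the forming bond be? The forecaster expected a long C3-C5 bond at an early transition state. It pictured that bond beyond a normal single bond but within clear bonding interaction. It thought the substituents would move that length only slightly.

How high does the step come out? Numbers mean gas-phase free energy (Grimme's treatment of low modes, 1 atm and 298 K), counted from the separated molecules. The origin of the coordinates and energies is OrbMol v2, a neural network potential. Between the two sides stands a -4.5 kcal/mol reaction energy between the separate, relaxed molecules of both sides. The step has a barrier that comes to 18.6 kcal/mol. The blind forecast of 17.5 kcal/mol for the barrier lies 1.1 kcal/mol under the calculated value. The path began from one initial conformer.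

What do the ring bonds at C3 look like? The calculation yields a C8-C3 length of 1.39 Å at the reactant end of the path beside C3-C4 measuring 1.38 Å at the reactant end of the path. Next stand a C8-C3 distance of 1.42 Å in the transition state and a C3-C4 distance of 1.41 Å at the transition state. Then come a C8-C3 distance of 1.50 Å in the path's last minimum and a C3-C4 distance of 1.50 Å at the product end of the path.

Now the bond that forms. The optimised structures give a C3-C5 length of 1.54 Å at the path's end. Beside it stands a C3-C5 distance of 2.19 Å in the transition state. The guess of 2.29 Å for C3-C5 is 0.10 Å longer than the calculated value. The potential was fitted to ωB97M-V in def2-TZVPD. To agree with DFT on like steps, the energy of the separated reactants was raised by four tenths of a kcal/mol.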